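`CC(=O)/[CH:6]=[N+:3](/C)[O-:5].CCO[C:2]#[CH:7]>>CCO[C:2]1=[CH:7][C@H:6](C(C)=O)[N:3](C)[O:5]1`

`CC(=O)/[CH:6]=[N+:3](/C)[O-:5].C1CC1[C:2]#[CH:7]>>CC(=O)[C@@H:6]1[N:3](C)[O:5][C:2](C2CC2)=[CH:7]1`

The pair shown is made of two reactions of a single class: each time, from left to right as drawn, a 1,3-dipolar cycloaddition of a nitrone to an alkyne.

Both reactions share one left-hand molecule, the nitrone, in which C6 bears an acetyl group and a hydrogen, N3 bears a methyl group and O5, and a double bond joins C6 and N3. N3 carries a formal positive charge and O5 a formal negative charge. The other left-hand molecule is in each case a terminal alkyne, with a hydrogen on C7. The right-hand side of each reaction is a single molecule containing a five-membered ring of C2, C7, C6, N3 and O5. This ring has two bonds that the left-hand side lacks: C6-C7 and O5-C2. The C6-N3 double bond drops to a single bond, the C7-C2 triple bond stands as a double bond on the right-hand side, and the formal charges on N3 and O5 are gone. The one group changed between the reactions is the substituent on C2: the ethoxy member has an ethoxy group attached through its oxygen, and the cyclopropyl member has a cyclopropyl group attached through a carbon of its three-membered ring. On both sides of each reaction, this group sits directly on C2, an atom whose bonds change, and on the right-hand side it stands outside the five-membered ring.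

Gas phase and electronic energy are common to the four reaction energies; both reaction energies are defined alike: the difference between the separate, relaxed molecules of the two sides, with the left-hand side subtracted; the same structures, those optimised at B3LYP-D3(BJ)/def2-SVP, are used at both levels; two reaction energies within 1.0 kcal/mol of each other are too close to call; otherwise the more negative one is named as the lower. The ethoxy member's reaction energy at B3LYP/def2-SVP amounts to -50.7 kcal/mol, the cyclopropyl member's to -40.6 kcal/mol; the difference comes to 10.1 kcal/mol, and the lower value belongs to the ethoxy member. At B3LYP-D3(BJ)/def2-SVP the ethoxy member shows a reaction energy of -56.8 kcal/mol, the cyclopropyl member one of -47.7 kcal/mol; the two differ by 9.1 kcal/mol, with the ethoxy member the lower. The cyclopropyl member's reaction energy less the ethoxy member's equals the energy of an exchange on paper, in which the cyclopropyl member's reaction runs forwards and the ethoxy member's backwards. From B3LYP/def2-SVP to B3LYP-D3(BJ)/def2-SVP, -6.1 kcal/mol is the shift of the ethoxy member's reaction energy and -7.1 kcal/mol that of the cyclopropyl member's; that takes the difference from +10.1 kcal/mol to +9.1 kcal/mol: a change of 1.0 kcal/mol. For 482 counted pairs from 461 reactions of the class, by size, reaction energies shift by 6.6 kcal/mol in the median and differences change by 0.6 kcal/mol; eight in ten differences change by no more than 1.2 kcal/mol; of 345 pairs with a lower member at B3LYP/def2-SVP, that member is still the lower at B3LYP-D3(BJ)/def2-SVP in 291, the other one in 1, and the call is too close in 53; this pair was itself counted for the class. If a further pair from the class is to be judged, the difference at B3LYP/def2-SVP serves as the estimate at B3LYP-D3(BJ)/def2-SVP, to within 1.2 kcal/mol eight times out of ten; of the 345 ranked pairs the ranking survives in 291; for a single reaction energy the median shift is 6.6 kcal/mol: at least twice a difference's 0.6 kcal/mol; what is measured is the change of level, not the error of either level. For this pair the rule is off by 1.0 kcal/mol, a miss within the 1.2 kcal/mol that covers eight pairs in ten; and the ethoxy member keeps the lower reaction energy from B3LYP/def2-SVP to B3LYP-D3(BJ)/def2-SVP.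

How often such an estimate holds was counted on some computed cases of the class; for further cases it may hold less often.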